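`O[CH:4]=[O:1].C/[CH:6]=[CH:9]\N`

What happens to the bonds in this step, and what does its barrier come to in two kinds of calculation, set beside the other steps of its class? A hydroxyl group sits on the carbonyl carbon C4, a methyl group on the alkene carbon C6 and an amino group on the alkene carbon C9 in the reaction `O[CH:4]=[O:1].C/[CH:6]=[CH:9]\N>>C[CH:6]1[CH:4](O)[O:1][CH:9]1N`. A carbon-carbon bond forms, a carbon-oxygen bond forms, a carbon-carbon double bond becomes a single bond and a carbon-oxygen double bond becomes a single bond: this step and the other members of its class, steps that start from two molecules, taken from a public data set and computed anew, share this pattern of bonds. For the class it counts which bonds change and which of them share an atom, nothing else in the molecules; no member has more than 10 non-hydrogen atoms.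

The first molecule is formic acid, `[O:1]=[CH:4]O`, in which C4 carries one hydrogen and a double bond to the carbonyl oxygen O1. The second is a propene with an amino group on its end carbon, `C/[CH:6]=[CH:9]\N`, in which C6 and C9 each carry one hydrogen and share the double bond. The two molecules join across these two double bonds. The carbonyl carbon C4 meets the methyl-bearing C6, and C6-C4 forms. The carbonyl oxygen O1 meets the amino-bearing C9, and C9-O1 forms. C9-C6 drops to a single bond, and C4-O1 drops to a single bond. At the saddle point the reacting atoms form a ring of four atoms. The product, `C[CH:6]1[CH:9](N)[O:1][CH:4]1O`, has a new ring of four atoms, three carbons and one oxygen, with O1 between C4 and C9; C4 now bears the hydroxyl group, C9 the amino group and C6 the methyl group.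

Gas phase, electronic energies, barriers from the separated molecules; the geometries come from B3LYP-D3(BJ)/def2-SVP. This step's barrier is 37.3 kcal/mol at B3LYP-D3(BJ)/def2-SVP and 34.9 kcal/mol at ωB97M-V/def2-TZVP: it moves by -2.4 kcal/mol. Of its class 193 steps are computed alike: for them that move has a median of +1.0 kcal/mol, and eight of ten lie between -0.5 kcal/mol and +3.1 kcal/mol: this step lies under the lower end of that span. A median move of +1.0 kcal/mol is less than the scatter around it: the allowance counts for more than the median; take the barrier at B3LYP-D3(BJ)/def2-SVP of a next step computed alike and add the median of its class; the barrier at ωB97M-V/def2-TZVP should lie within 2.1 kcal/mol of that: the sum lay that near in eight of ten or more of the steps counted. This step's own barriers, 37.3 kcal/mol at B3LYP-D3(BJ)/def2-SVP and 34.9 kcal/mol at ωB97M-V/def2-TZVP, differ by 2.4 kcal/mol; the class's median added gives a sum of 38.3 kcal/mol, 3.4 kcal/mol away: outside the allowance; for this one step adding the median widens the miss. This step belongs to the 193 steps counted.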